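Which bonds have to be made and which broken in `O=c1o[cH:3][cH:6][cH:1][c:8]1F.FC(F)[C:2]#[CH:9]>>O=C1O[C@H:3]2[CH:6]=[CH:1][C@:8]1(F)[CH:9]=[C:2]2C(F)F`? C8-C9 and C3-C2 have to be made, two new carbon-carbon single bonds, and no bond breaks outright.

What are the molecules? The pyrone `O=c1occcc1F` is a six-membered ring of five carbons and one oxygen, with a carbonyl group on the carbon beside the ring oxygen. The alkyne `C#CC(F)F` is a terminal triple bond carrying a difluoromethyl group. The product `O=C1O[C@H]2C=C[C@]1(F)C=C2C(F)F` holds both partners in one bicycle.

The step drawn here, read from left to right, is a Diels-Alder reaction of a 2-pyrone with an alkyne.

Where do the partners meet? Along the pyrone ring the labelled carbons run C3, C6, C1, C8, from the carbon on the ring oxygen round to the carbon beside the carbonyl carbon. The two ends of this run, C3 and C8, take up the two carbons of the triple bond: C8 bonds to C9, and C3 bonds to C2.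

What sits on the reacting atoms? C8 bears the fluorine of the pyrone and is bonded to the carbonyl carbon. C3 bears a hydrogen and is bonded to the ring oxygen. C9 is the terminal carbon of the alkyne and bears a hydrogen. C2 bears the difluoromethyl group, a carbon with two fluorines and a hydrogen. The new bond C8-C9 thus joins the fluorine-bearing ring carbon to the hydrogen-bearing alkyne carbon, and the new bond C3-C2 joins the ring carbon on the oxygen to the alkyne carbon with the difluoromethyl group.

What becomes of the bonds between these atoms? Drawn with alternating bonds, the pyrone has double bonds at C3-C6 and C8-C1 and a single bond at C1-C6. In the product C1-C6 rises to a double bond, C8-C1 drops to a single bond and C6-C3 drops to a single bond. C9-C2, a triple bond in the alkyne, stands as a double bond in the product.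

What does the product look like? C3 and C8 are its bridgeheads, and three bridges of two atoms each join them: C6 and C1, C9 and C2, and the ring oxygen with the carbonyl carbon. The fluorine stays on C8, and the difluoromethyl group stays on C2.

At B3LYP-D3(BJ)/def2-SVP in the gas phase: electronic energies, counted from the complex of the two partners; a bond's progress is the share made of its change in Wiberg bond order between the path's two ends. 21.9 kcal/mol up to the saddle point, -34.6 kcal/mol from end to end of the path. The saddle point in numbers: C8-C9 2.24 Å (bond order 0.30) and C3-C2 2.21 Å (bond order 0.32).

There the two forming bonds have come 32% of their way on the mean; in its class, 375 steps computed alike, the median is 33% and eight of ten lie between 31% and 34%: this step lies at the lower edge of that span, within a point of its end. These steps split at their median reaction energy, -32.2 kcal/mol: the more downhill half has its saddle points at a median of 32%, the other half at 34%: in this class the bonds have come less far at the saddle points of the more downhill steps; this step is of the more downhill half. Three classes computed alike, in the order of their median reaction energies, each with that median and with the median of how far the bonds have come at its saddle points: an epoxidation of an alkene by a peracid (the Prilezhaev reaction), 179 steps: -53.6 kcal/mol, 27%; this step's class, 375 steps: -32.2 kcal/mol, 33%; a [2,3] rearrangement of an allyl sulfinate to an allyl sulfone, 38 steps: +3.2 kcal/mol, 46%. In this step's class the bonds have come within 2 points of the class's median in eight of ten or more of the steps: so much to allow for on a next step of the class; less far the more downhill that next step is. At the more reliable ωB97M-V/def2-TZVP the median reaction energy for the [2,3] rearrangement of an allyl sulfinate to an allyl sulfone would be about -11 kcal/mol in place of +3.2 kcal/mol, so over half of the steps counted for it are downhill, not uphill.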